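Which bonds have to be made and broken in `N[CH:5]1[NH:2][C:6](=O)[CH2:8]1>>[H]/[N:2]=[CH:5]\N.O=[C:6]=[CH2:8]`, and how high is the barrier of this step?

Two bonds have to break, C5-C8 and N2-C6, and two others change their order, C8-C6 and C5-N2. A class means here the same pattern of bonds that form, break or change their order, between the same elements; its members are steps of two public data sets, computed anew.

Let us take the reactant slowly. It is a beta-lactam that carries an amino group, and its ring has four atoms, joined in the order N2, C5, C8, C6 and back to N2. C6 is the carbonyl carbon of the lactam, with its oxygen doubly bonded outside the ring. N2 is the ring nitrogen and bears one hydrogen. C5 stands between N2 and C8 and bears one hydrogen and the amino group, which puts two nitrogens on that carbon. C8 is the methylene carbon of the ring and bears two hydrogens.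

All four ring atoms are reacting atoms, and each of the four ring bonds changes. The two that break lie opposite each other in the ring. At the saddle point, the reacting atoms form a ring of four atoms. As drawn, no hydrogen changes its place: the hydrogen on N2 stays there, the two on C8 stay there, and the amino group stays on C5. Nothing comes in from outside, and the step takes one molecule to two.

C5-N2 rises to a double bond, which gives formamidine, `[H]/[N:2]=[CH:5]\N`, with C5 as its central carbon. C8-C6 rises to a double bond as well, which gives ketene, `[CH2:8]=[C:6]=O`, where C6 now bears only its oxygen and C8.

Counted from the minimum at the reactant end of the path: electronic energies, gas phase, geometries from B3LYP-D3(BJ)/def2-SVP throughout.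

The barrier of this step: 45.2 kcal/mol at B3LYP/def2-SVP; 44.5 kcal/mol at B3LYP-D3(BJ)/def2-SVP; the move, -0.7 kcal/mol.

The 85 steps of its class computed alike show -0.5 kcal/mol in the median for that change, eight of ten between -0.8 kcal/mol and +0.1 kcal/mol: this step lies inside that span.

The class's median move, -0.5 kcal/mol, is small: what counts on a next step of this class computed alike is the allowance: the barrier at B3LYP/def2-SVP with the median added came within 0.6 kcal/mol of the barrier at B3LYP-D3(BJ)/def2-SVP in eight of ten or more of these steps.

For this step too the sum came within the allowance: 44.7 kcal/mol, 0.2 kcal/mol from its barrier at B3LYP-D3(BJ)/def2-SVP; without the median added the miss is 0.7 kcal/mol; this step is one of the 85 steps counted.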